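`COC(=O)[c:7]1c(=O)o[cH:4][cH:9][cH:1]1.CNC(=O)[CH:8]=[CH2:5]`

I start with what is drawn. C7 carries the ester group and is bonded to the lactone carbonyl carbon. C4 carries the ring oxygen. C1 sits next to C7, and C9 sits next to C4. On the alkene, C8 carries the methylamide group and C5 is a bare methylene end. The step as drawn is `COC(=O)[c:7]1c(=O)o[cH:4][cH:9][cH:1]1.CNC(=O)[CH:8]=[CH2:5]>>CNC(=O)[C@H:8]1[C@:7]2(C(=O)OC)C(=O)O[C@@H:4]([CH:9]=[CH:1]2)[CH2:5]1`. The step drawn here, read from left to right, is a Diels-Alder reaction of a 2-pyrone with an alkene. I read the bonds off the drawing. C7-C8 forms. C4-C5 forms. C1-C9 rises to a double bond. C8-C5 drops to a single bond.

The forecaster reasoned that the lactone and the ester would leave the diene electron-poor. It reasoned that the alkene would be only mildly activated by its amide. The forecaster thought the pyrone ring would have to surrender some stabilisation. The forecaster inferred a figure for the barrier from these points. The forecaster mistook C4, with its ring oxygen beside it, for the nucleophilic end of the diene, though C4 is in fact the electrophilic end. On that mistaken premise, it expected C4 to attack the bare C5. The forecaster expected C7-C8 to close later, since it would join two substituted carbons. It reasoned that C4-C5 should change before C7-C8. The forecaster pictured a single stage with no intermediate. The forecaster judged that the transition state should be central.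

Now I turn to the calculation and follow the path. Energies are given in electronic energy at B3LYP-D3(BJ)/def2-SVP in the gas phase, unless something else is named, and a barrier is counted from the complex of the two partners. By bond order is meant the Wiberg bond order in the IAO basis, by charge the IAO charge.

Where does the transition state lie? The transition state lies at 42% of the stretch of the path in which the bonds change. For C7-C8 and C4-C5, at 42% of the stretch of the path in which the bonds change the electronic energy at B3LYP-D3(BJ)/def2-SVP in the gas phase is 19.4 kcal/mol above the complex of the two partners, with C7-C8 at 2.42 Å (bond order 0.27), C4-C5 at 2.00 Å (0.49). C4-C5 is further along than C7-C8 at the transition state.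

How high is that saddle? The climb comes out as a 22.0 kcal/mol barrier in electronic energy above the complex of the two partners at ωB97M-V/def2-TZVP//B3LYP-D3(BJ)/def2-SVP in the gas phase. Beside it stands a 19.4 kcal/mol barrier in electronic energy above the complex of the two partners at B3LYP-D3(BJ)/def2-SVP in the gas phase. The blind forecast of 23.0 kcal/mol for the barrier in electronic energy above the complex of the two partners at B3LYP-D3(BJ)/def2-SVP in the gas phase came out 3.6 kcal/mol too high.

Do C7-C8 and C4-C5 change together or one after the other? The blind forecast that C4-C5 would change before C7-C8 along the path has the numbers leaning in its favour: they put C4-C5 ahead, though not by enough on every measure for a firm call. On the stretch itself, C4-C5 reaches half of its change at 43% of the stretch of the path in which the bonds change, and C7-C8 reaches half of its change at 59% of that stretch.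

Next, the position of the saddle: the blind forecast that the transition state would be central does not hold: the two forming bonds have made 39% of their change in bond order at the transition state, on average: by that measure (under 40% early, over 60% late) it is early; where it lies on the way, in per cent of the stretch, is another measure. As for the shape of the whole path, the blind forecast that the path would run in one stage holds: along the path the bonds change in one stage.

I go on along the path and look at the two forming bonds once more. Then, for C7-C8 and C4-C5, at 97% of the stretch of the path in which the bonds change the electronic energy at B3LYP-D3(BJ)/def2-SVP in the gas phase is 7.4 kcal/mol below the complex of the two partners, with C7-C8 at 1.76 Å (bond order 0.83), C4-C5 at 1.55 Å (0.96). At 97% of that stretch the path is not yet at its end: the energy there lies 8.6 kcal/mol above the minimum at the product end of the path. The calculation gives a reaction energy in electronic energy between the minima at the two ends of the path at B3LYP-D3(BJ)/def2-SVP in the gas phase that comes to -16.0 kcal/mol. For steps of this kind the more reliable ωB97M-V/def2-TZVP puts the reaction energy about 7 kcal/mol lower than B3LYP-D3(BJ)/def2-SVP does, which would make it about -23 kcal/mol for this step.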